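Let us begin with what is drawn on the board: `Cc1sc(NC(c2ccc(-[c:3]3[n:9][n:1][c:8]([n:6][n:10]3)C)cc2)=O)nc1-c1ccc(-c2ccccc2)cc1.C1C[C@H]2C[C@@H]1[CH:7]=[CH:2]2>>[C@@H]12[C@@H:2]3[C@H:7]([C@H](CC2)C1)[C@:3]1(c2ccc(cc2)C(Nc2sc(c(n2)-c2ccc(cc2)-c2ccccc2)C)=O)[N:9]=[N:1][C@@:8]3(C)[N:6]=[N:10]1`. On the left we have two molecules. The labelled ring of the substrate runs C3, N10, N6, C8, N1, N9 and back to C3. C3 carries the benzene ring that bears the amide, and C8 carries a methyl group. In the norbornene, C7 and C2 are the two carbons of the double bond. On the right, C3 is bonded to C7 and C8 is bonded to C2, so C3-C7 forms and C8-C2 forms. We also see that C7-C2 falls to a single bond. N10-C3, C3-N9, C8-N6 and C8-N1 each drop to a single bond, while N6-N10 and N9-N1 each rise to a double bond.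

This is a cycloaddition of an alkene to a tetrazine, as far as the bicycle that still holds nitrogen.

Before any energy goes on the board, we hear a forecaster out. The forecaster was given the structures, the bonds that change, the method and the questions, but no number. The forecaster reasoned that the tetrazine ring would be electron-poor and would serve as the diene through C3 and C8. It expected C7 and C2 of the norbornene to serve as the dienophile. It reasoned that the bicyclic alkene was bent and partly pyramidalised in the reactant, so that only slight distortion should be needed. The forecaster thought that the empty orbital of the tetrazine should lie within easy reach of the filled orbital of the alkene. It argued that the para amide-bearing aryl group should lower that orbital a little further, while the methyl group on C8 should work slightly against this. The forecaster argued that in the gas phase an attraction between the two molecules should offset part of the distortion cost. The forecaster inferred its figure for the electronic barrier from these points.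

For the forming bonds, the forecaster judged the alkene nearly symmetric. It expected any unevenness to come from the substituents on the ring. It reasoned that the methyl-bearing C8 could pyramidalise at no cost in aryl conjugation. It expected the aryl-bearing C3 to resist leaving planarity and conjugation. The forecaster concluded that C8-C2 should be the shorter of the two bonds, with C3-C7 longer by a small margin.

Now we turn to the calculation. The neural network potential OrbMol v2 supplied both energies and geometries. The potential was built to copy ωB97M-V with def2-TZVPD. Energies and geometries both include a correction from a small network taught on related steps at the potential's target DFT level. Counting starts at the separated molecules, with gas-phase electronic energy.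

How high is the climb? The calculation finds a 7.4 kcal/mol barrier, and the blind forecast of 7.0 kcal/mol for the barrier lies 0.4 kcal/mol under the calculated value. For the step as a whole we note a -29.2 kcal/mol reaction energy between the isolated, relaxed molecules of both sides. A single starting conformer lies behind the barrier.

Now to the saddle point itself. Charges and Wiberg bond orders were taken from GFN2-xTB. The two forming bonds show a bond order of 0.26 for C3-C7 at the saddle and a bond order of 0.29 for C8-C2. The alkene carbons show a bond order of 1.52 for C7-C2. Around C3 the ring has a bond order of 1.22 for N10-C3 and a bond order of 1.25 for C3-N9. Around C8 we read a bond order of 1.22 for C8-N6 and a bond order of 1.25 for C8-N1. Between the nitrogens we have a bond order of 1.56 for N6-N10 and a bond order of 1.51 for N9-N1. Looking at the two molecules as wholes, the substrate has taken up electron density at the transition state, and the norbornene has given up electron density at the saddle point.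

That leaves the distances. The product shows C3-C7 of length 1.56 Å at the product end and C8-C2 at 1.55 Å at the product end. The saddle point shows C3-C7 at 2.20 Å in the transition structure, and the forecast of 2.28 Å for C3-C7 is 0.08 Å longer than the calculated value. Beside it stands C8-C2 at 2.15 Å at the saddle, and the forecast of 2.20 Å for C8-C2 is 0.05 Å longer than the calculated value.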